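`c1c2c(=O)c(-c3ccc(c(Br)c3)OC)coc2c([c:8](c1)[O-:2])Br.[CH3:5][Cl:7]`

The bond to make is O2-C5 and the bond to break is C5-Cl7, as drawn in `c1c2c(=O)c(-c3ccc(c(Br)c3)OC)coc2c([c:8](c1)[O-:2])Br.[CH3:5][Cl:7]>>c1c(Br)c(OC)ccc1-c1c(=O)c2c(oc1)c([c:8]([O:2][CH3:5])cc2)Br.[Cl-:7]`. What happens here is an SN2 attack on an alkyl halide by an aryloxide. On the left, the formal negative charge sits on O2, which is attached to C8 of the ring that also carries a bromine, and the methyl carbon C5 carries Cl7. On the right, O2 bears C5 and Cl7 stands alone as the chloride ion.

A chemist who wants one figure for this step has three questions to put. How high is the saddle point? Does that figure stay put when the kind of energy changes? And how much hangs on where the count begins?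

All energies below belong to the setting: gas-phase electronic energy, with barriers measured from the separated molecules, save where noted. A neural network potential named OrbMol v2 gave the energies and coordinates. For this step the calculation returns a barrier that comes to 11.7 kcal/mol above the isolated molecules, in electronic energy. The path began from a single starting conformer.

The second question brings in low modes after Grimme: each vibration's entropy is placed between that of a harmonic oscillator and that of a free rotor, the softer the vibration the closer to the rotor, while zero-point energy and enthalpy stay harmonic. Another kind of energy comes in next, and free energy (1 atm, 298 K, low modes after Grimme) in place of electronic energy lifts the barrier counted from the separated molecules by 12.0 kcal/mol. The step then shows a barrier that comes to 23.7 kcal/mol above the separated molecules, in free energy.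

The last question is where the count begins, and two molecules offer two places for it. From the partners' complex the electronic barrier is 8.4 kcal/mol higher than from the isolated molecules. The same saddle point then carries a barrier that comes to 20.1 kcal/mol above the two partners' complex, in electronic energy. Beside it stands a barrier that comes to 22.0 kcal/mol above the two partners' complex, in free energy. The potential imitates ωB97M-V in def2-TZVPD.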